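`C[C:5](=[S:1])[O:7][c:8]1cccc(-c2ccc(F)cc2)c1`

Which bonds change in this step, and how high is its barrier? The step as drawn, with a methyl group on C5 and an aryl ring on O7, is `C[C:5](=[S:1])[O:7][c:8]1cccc(-c2ccc(F)cc2)c1>>C[C:5]([S:1][c:8]1cccc(-c2ccc(F)cc2)c1)=[O:7]`. As drawn, from left to right, this step is a 1,3 shift of an aryl group from oxygen to sulfur in O-aryl thiono compounds. In the reactant C5 carries three groups: the methyl group, S1 through a double bond and O7 through a single bond. S1 is bonded to C5 alone. O7 has two neighbours, C5 and C8, and bridges the thiocarbonyl carbon to a benzene ring. C8 is a carbon of that ring, and both ring atoms next to it bear hydrogen. A fluorophenyl group sits on the ring position meta to C8, joined through a single bond between the two rings, and its fluorine stands para to that bond. The reacting atoms lie along a chain of four, with C8 and S1 at its two ends, and the chain holds three bonds in the reactant: C8-O7, O7-C5 and C5-S1. Reactant and product are neutral isomers. The bond that breaks is C8-O7, and the new bond at that ring carbon is C8-S1. In the same step O7-C5 rises to a double bond and C5-S1 drops to a single bond. The product is a thioester: S1 now bears C5 and C8, O7 is a terminal carbonyl oxygen on C5, and C8 bears sulfur in place of oxygen. In this class one molecule passes through the saddle point; level, geometries and harmonic frequencies: B3LYP-D3(BJ)/def2-SVP; an ideal gas, 298.15 K, 1 atm; barriers count from the reactant at its lowest located minimum. Zero-point energy, thermal enthalpy and entropy all change on the way up; the first two changes, and minus the temperature times the third, make the electronic barrier a free energy of activation. -1.3 kcal/mol: that is the correction of this step, whose barrier is 42.0 kcal/mol in electronic energy and 40.7 kcal/mol in free energy. 253 of this class's steps give a median correction of -1.1 kcal/mol; their middle four fifths span -1.8 kcal/mol to -0.4 kcal/mol; the step told here lies inside that range. Take 1.1 kcal/mol off a further step's electronic barrier to estimate its barrier in free energy; of the class's counted steps at least four in five lay within the margin, 0.7 kcal/mol. Here: 40.9 kcal/mol with the median correction, 40.7 kcal/mol by the calculation: 0.2 kcal/mol apart, inside the margin.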